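`c1cnc2c(c1)[c:1]([I:3])nn2[C@H]1CCCCO1.[Cu:2]<-1([O:4]C)<-[n]2ccc(cc2-c2[n]1ccc(c2)C(C)(C)C)C(C)(C)C`

Next to the metal Cu2 sit the oxygen O4 and the ring nitrogens of a chelating ligand, as the step shows: `c1cnc2c(c1)[c:1]([I:3])nn2[C@H]1CCCCO1.[Cu:2]<-1([O:4]C)<-[n]2ccc(cc2-c2[n]1ccc(c2)C(C)(C)C)C(C)(C)C>>[Cu:2]<-1([c:1]2nn(c3ncccc32)[C@H]2CCCCO2)([O:4]C)(<-[n]2c(cc(C(C)(C)C)cc2)-c2[n]1ccc(c2)C(C)(C)C)[I:3]`. On the other partner, iodine I3 sits on C1, a carbon of a pyrazole ring fused to a pyridine ring, and a tetrahydropyranyl group sits on a pyrazole nitrogen. As drawn, the step is an oxidative addition of an aryl halide to a neutral copper complex. As the drawing has it, Cu2-C1 and Cu2-I3 form, and C1-I3 breaks. In the starting complex Cu2 carries di-tert-butylbipyridine and methoxide. The neural network potential OrbMol v2 supplied both energies and geometries. The two molecules lie together as a single complex at the start. At the start the aryl halide lies beside the complex and is not bound to Cu2, so the barrier holds its whole approach. Just this one step of the cycle was computed. The complex was treated as a singlet at all three points.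

The forecaster was given the drawing, the kind of step, the method and a note on the starting form, and no number. The forecaster read the metal as an electron-rich centre, held by the chelate and driven by a strong oxygen donor whose effect on the filled metal levels it expected to favour electron release into the C1-I3 antibonding orbital. It judged the tert-butyl groups too remote to matter much at the reacting site, and it gave the tetrahydropyranyl group mainly a role in dispersion contact. It reasoned that the electron-poor aryl ring, with a ring nitrogen beside C1, would make C1-I3 easier to break than in a plain iodobenzene and would stabilise the new Cu2-C1 bond. Against this, the forecaster weighed the loss of a closed, very stable filled shell and a crowded product carrying aryl, iodide, methoxide and chelate, a kind of species it judged poorly stabilised on copper. It also counted the gas-phase contact between the partners as an addition to the climb, and it concluded that the barrier was substantial and the result uphill, with the new bonds only partly paying for breaking the weak carbon-iodine bond. Given that uphill step, it expected a fairly late saddle point with C1, Cu2 and I3 in a triangle, Cu2-C1 nearly formed and C1-I3 well stretched.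

OrbMol v2 approximates ωB97M-V/def2-TZVPD; a small network taught at this level on like steps corrected the electronic energies. Zero-point energy is left out of the electronic energies. Energies are gas-phase electronic energy, measured from the first minimum. The step requires a climb of 23.1 kcal/mol to the saddle point. A single conformer and arrangement of the partners was followed, and a lower one is not ruled out. On the barrier the forecaster named 26.0 kcal/mol, which is 2.9 kcal/mol too high. Counted from the start, the final form is 13.9 kcal/mol higher, which leaves 9.2 kcal/mol for the reverse step. On end minus start the forecaster said 9.0 kcal/mol, which is 4.9 kcal/mol too low.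

How far does the bond to iodine stretch, and how much of the new bond to carbon is in place? C1-I3 passes from 2.06 Å in the starting form to 2.39 Å at the top of the barrier and to 3.15 Å in the final form. For C1-I3 at the saddle the forecast came to 2.45 Å, 0.06 Å too long. Cu2-C1 is 1.98 Å at the top of the barrier and 1.87 Å in the final form. The forecast of 2.02 Å for Cu2-C1 in the transition structure was 0.04 Å too long. At the top of the barrier Cu2-I3 is 2.53 Å, in the final form 2.51 Å. The angle C1-Cu2-I3 is 62° at the top of the barrier and 91° in the final form. At the top of the barrier the angle O4-Cu2-C1 is 89°, in the final form 83°. At the top of the barrier Cu2-O4 is 1.92 Å, in the final form 1.84 Å.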